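The bonds to be made and broken are read from the labelled reaction `CC(=O)[C:4]#[N+:2][O-:5].CC[CH:1]=[S:7]>>CC[C@H:1]1[O:5][N:2]=[C:4](C(C)=O)[S:7]1`. The step drawn here, read from left to right, is a 1,3-dipolar cycloaddition of a nitrile oxide to a thiocarbonyl group. Two bonds form: C4-S7 joins the carbon of the nitrile oxide to the sulfur of the thiocarbonyl group, and O5-C1 joins the oxygen of the nitrile oxide to the thiocarbonyl carbon. No pair of atoms bonded on the left comes apart on the right: S7-C1 drops to a single bond, and C4-N2 drops from a triple to a double bond. The nitrile oxide `CC(=O)[C:4]#[N+:2][O-:5]` is a chain of C4, N2 and O5, with a positive formal charge on N2 and a negative one on O5; C4 carries an acetyl group. The thiocarbonyl partner `CC[CH:1]=[S:7]` is propanethial, in which C1 carries an ethyl group and one hydrogen besides its double bond to S7. The product `CC[C@H:1]1[O:5][N:2]=[C:4](C(C)=O)[S:7]1` is a neutral ring of five atoms, running C1, O5, N2, C4, S7 and back to C1, with the acetyl group on C4. C1, bonded to O5, S7, the ethyl group and hydrogen, has four different substituents and is drawn with one defined configuration.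
Each reaction energy is taken between the separate, relaxed molecules of the two sides; both levels are run on one set of geometries, from B3LYP-D3(BJ)/def2-SVP; the comparison is of electronic energies in the gas phase. The reaction energy of this step is -38.8 kcal/mol at B3LYP/def2-SVP, -45.6 kcal/mol at B3LYP-D3(BJ)/def2-SVP; that is a shift of -6.8 kcal/mol. For this class (71 counted steps), the shift has its median at -6.8 kcal/mol; -7.9 kcal/mol to -5.3 kcal/mol holds eight of ten; this step, one of those counted, lies inside that span. As to a further step of the class, the class's rule gives that step's reaction energy at B3LYP-D3(BJ)/def2-SVP as the one at B3LYP/def2-SVP less 6.8 kcal/mol; 1.5 kcal/mol is the margin, as far as that span reaches from the median; it is the shift's spread that the margin measures: how near either level comes to the true value is another matter. Worked on this step, -38.8 kcal/mol less 6.8 kcal/mol makes -45.6 kcal/mol: the value at B3LYP-D3(BJ)/def2-SVP, to the tenth. This step's reaction energy is better taken from ωB97M-V/def2-TZVP, which on the same geometries gives -53.1 kcal/mol.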